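What is the barrier of the step `c1ccc([C:5]([CH:6]=[CH2:2])=[N+:1]=[N-:4])cc1>>c1ccc([C:5]2=[CH:6][CH2:2][N:4]=[N:1]2)cc1`, how long is C2-N4 at its transition state, and where along the path does that transition state lie?

The forecaster thought that N4 would attack C2 and close a ring. C5 carries the phenyl ring, the diazo group and the vinyl group. N1 is the central atom of the diazo group and N4 its terminal atom, while C2 is the terminal methylene of the vinyl group and C6 joins it to C5. The chain N4, N1, C5, C6, C2 links the two ends, so joining them closes the ring. In the product that ring holds five atoms, and the phenyl ring stays on C5. The reactant as drawn has a formal positive charge on N1 and a formal negative charge on N4, and the product as drawn has none. C2-N4 is the one new bond. C2-C6 and C5-N1 drop to single bonds, and C6-C5 rises to a double bond.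

The forecaster reasoned that six electrons would move in this step, spread over the diazo unit, C5 and the vinyl double bond. It reasoned that the process would be allowed. The forecaster expected no penalty for bringing N4 onto the unsubstituted C2. The forecaster reasoned that the phenyl group on C5 would add some conjugation to the transition state and stay outside the forming bond. It judged that the product would be considerably more stable than the open diazo compound. The forecaster inferred a barrier in the range of a thermally facile process. The forecaster reasoned that the step would be clearly exothermic and that N4 and C2 would start close together. It concluded that the transition state should be central, about midway along the path. The forecaster inferred a C2-N4 distance for that transition state from the midway position.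

The step drawn here, read from left to right, is a 1,5-electrocyclisation of a vinyldiazo compound to a 3H-pyrazole.

With the forecast laid out, the questions go to the calculation one at a time: first the two ends of the path, then the climb, then the new bond, then the position of the transition state. The level is ωB97M-V/def2-TZVP//B3LYP-D3(BJ)/def2-SVP in the gas phase and the energies are given in enthalpy, unless something else is named; a barrier is counted from the minimum at the reactant end of the path.

Over the whole step the calculation finds a reaction energy of -14.9 kcal/mol in enthalpy between the minima at the two ends of the path at ωB97M-V/def2-TZVP//B3LYP-D3(BJ)/def2-SVP in the gas phase. The path runs in one stage.

The surroundings are the next thing to ask about. Going from the gas phase to the SMD (solvation model based on density) continuum model of acetonitrile at B3LYP-D3(BJ)/def2-SVP, in electronic energy, lowers the barrier, counted from the reactant at its lowest located minimum, by 1.1 kcal/mol. In the same way, going from the gas phase to the SMD (solvation model based on density) continuum model of toluene at B3LYP-D3(BJ)/def2-SVP, in electronic energy, moves the barrier, counted from the reactant at its lowest located minimum, by 0.7 kcal/mol, which counts as about the same.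

Now the height of the climb itself, with the levels side by side. The barrier in enthalpy above the minimum at the reactant end of the path in the gas phase, always with the saddle point and the minima on both sides as optimised at B3LYP-D3(BJ)/def2-SVP, comes to 22.2 kcal/mol at B3LYP-D3(BJ)/def2-SVP, 20.5 kcal/mol at B3LYP/6-31G(d), 20.2 kcal/mol at B3LYP-D3(BJ)/6-31G(d), 24.1 kcal/mol at M06-2X/6-31G(d) and 23.1 kcal/mol at ωB97M-V/def2-TZVP. The blind forecast of 20.0 kcal/mol for the barrier in enthalpy above the minimum at the reactant end of the path at ωB97M-V/def2-TZVP//B3LYP-D3(BJ)/def2-SVP in the gas phase came out 3.1 kcal/mol too low.

The next quantity is the length of the new bond. The computed path has C2-N4 at 1.47 Å at the product end of the path and C2-N4 at 2.20 Å at the transition state. The forecast of 2.20 Å for C2-N4 came out exactly right, which counts as a hit.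

Charges and bond orders come next, and by bond order is meant the Wiberg bond order in the IAO basis, by charge the IAO charge, at B3LYP-D3(BJ)/def2-SVP. On the atoms that join, the calculation sets a charge of -0.32 e on C2 at the reactant end of the path beside a charge of -0.33 e on C2 at the transition state. It likewise sets a charge of -0.10 e on N4 at the reactant end of the path beside a charge of -0.08 e on N4 at the transition state. The transition state has C2-N4 with a bond order of 0.44, C6-C5 with a bond order of 1.39 and C2-C6 with a bond order of 1.46. The diazo unit holds N1-N4 with a bond order of 2.12. C2-N4 has covered 39% of the way to its product bond order. On the position of the saddle point, the blind forecast that the transition state would be central does not hold: the transition state is early.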